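`C[C:1]1=[N+:3]([O-:4])CCC1.C[C:2](C=O)=[CH2:9]`

What does replacing the formyl group on C2 by a nitro group do to the barrier and to the transition state of this cycloaddition?

In the alkene `C[C:2](C=O)=[CH2:9]` the carbon C2 carries a methyl group and the formyl group, and the other alkene carbon, C9, is a methylene end. In `C[C:2]([N+](=O)[O-])=[CH2:9]` a nitro group stands on C2 in place of the formyl group. In the dipole `C[C:1]1=[N+:3]([O-:4])CCC1` the carbon C1 carries a methyl group and sits in a five-membered ring with N3, and O4 stands on N3. The drawn reaction `C[C:1]1=[N+:3]([O-:4])CCC1.C[C:2](C=O)=[CH2:9]>>C[C@:1]12CCC[N:3]1[O:4][CH2:9][C@@:2]2(C)C=O` forms C1-C2 and O4-C9, and C1-N3 and C2-C9 each drop to a single bond. The nitro reaction `C[C:1]1=[N+:3]([O-:4])CCC1.C[C:2]([N+](=O)[O-])=[CH2:9]>>C[C@@:1]12CCC[N:3]1[O:4][CH2:9][C@:2]2(C)[N+](=O)[O-]` has the same two bonds forming. The varied group stands directly on C2, an atom of a forming bond.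

From the structures one would expect the group on C2 to make the difference through its electronic character. The forecaster reasoned that the nitro group would pull charge from the alkene more strongly than the formyl group and would make C9 a stronger target for O4. The forecaster judged that the size of the nitro group on C2 would take back part of this gain. The forecaster concluded that the nitro member would have the lower barrier by a gap of a definite size.

Energies are given in electronic energy at ωB97M-V/def2-TZVP//B3LYP-D3(BJ)/def2-SVP in the gas phase and a barrier is counted from the separated molecules, unless something else is named. The blind forecast that the nitro member would have the lower barrier holds: the barrier in electronic energy above the separated molecules at ωB97M-V/def2-TZVP//B3LYP-D3(BJ)/def2-SVP in the gas phase for the nitro member, 3.2 kcal/mol, is lower than that for the formyl member, 9.6 kcal/mol. On the size of that gap, the blind forecast of 3.0 kcal/mol for the gap by which the nitro member would lie below the other, both barriers taken in electronic energy above the separated molecules at ωB97M-V/def2-TZVP//B3LYP-D3(BJ)/def2-SVP in the gas phase, came out 3.4 kcal/mol too small. In the calculation, the barrier in electronic energy above the separated molecules at ωB97M-V/def2-TZVP//B3LYP-D3(BJ)/def2-SVP in the gas phase of the nitro member lies 6.4 kcal/mol below that of the formyl member.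

Turning to the transition states, the varied group stands on C2. The bond to ask about next is C1-C2. C1-C2 at the transition state of the nitro member, 2.52 Å, is longer than that bond at the transition state of the formyl member, 2.47 Å. Then comes O4-C9, the bond at the methylene end. O4-C9 at the transition state of the nitro member, 1.65 Å, is shorter than that bond at the transition state of the formyl member, 1.72 Å.

For the progress of the bonds, one convention applies: bond orders are Wiberg bond orders in the IAO basis, at B3LYP-D3(BJ)/def2-SVP. Across the two forming bonds, the mean share of their change in bond order that the two forming bonds have made at the transition state of the formyl member, 46%, and that at the transition state of the nitro member, 46%, are about the same. The transition state is central in both members. Inside each member, O4-C9 is further along than C1-C2 at the transition state of the formyl member, and at the transition state of the nitro member, O4-C9 is further along than C1-C2. On how evenly the two bonds change, the synchronicity at the transition state of the formyl member, 0.62, is larger than that at the transition state of the nitro member, 0.49. For the step as a whole, the reaction energy in electronic energy between the separate, relaxed molecules of the two sides at ωB97M-V/def2-TZVP//B3LYP-D3(BJ)/def2-SVP in the gas phase for the formyl member, -22.3 kcal/mol, is higher than that for the nitro member, -27.5 kcal/mol.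

Does the O4-C9 distance go along with the barrier here?

In this pair the lower barrier in electronic energy above the separated molecules at ωB97M-V/def2-TZVP//B3LYP-D3(BJ)/def2-SVP in the gas phase goes with the shorter O4-C9 distance at the transition state.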